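Which bonds change in `C[CH2:7][OH:5].COc1ccccc1[C:9](C(F)F)=[O:4]>>C[CH:7]=[O:5].COc1ccccc1[C@H:9](C(F)F)[OH:4]`, and what sits at the reacting atoms? As drawn, from left to right, this step is an uncatalysed transfer of two hydrogens from an alcohol to a carbonyl group.

In ethanol, `C[CH2:7][OH:5]`, C7 carries a methyl group, O5, H7 and a further hydrogen, and O5 carries H5. In the ketone `COc1ccccc1[C:9](=[O:4])C(F)F`, the carbonyl carbon C9 is double-bonded to O4 and also bears a difluoromethyl group and a benzene ring. The difluoromethyl carbon holds two fluorines and one hydrogen. A methoxy group stands ortho to C9 on the ring, and its oxygen lies three bonds from C9. H7 passes from C7 to C9: H7-C7 breaks and H7-C9 forms. H5 passes from O5 to O4: O5-H5 breaks and H5-O4 forms. C7-O5 rises to a double bond, and the product of this side is acetaldehyde, `C[CH:7]=[O:5]`. C7 has four neighbours in ethanol and three in acetaldehyde. C9-O4 drops to a single bond, and O4 carries the former H5 in the alcohol `COc1ccccc1[C@@H:9]([OH:4])C(F)F`. C9 has three neighbours in the ketone and four in this alcohol: the former H7, O4, the difluoromethyl group and the ring. These four groups are all different, and the alcohol is drawn as one enantiomer, with a defined configuration at C9.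

Nothing was optimised in a solvent model: the gas-phase geometries are kept, and the energy in such a model is computed on them as they are; each barrier stands above the separated molecules; every barrier here is an electronic energy at B3LYP-D3(BJ)/def2-SVP. For this step a barrier of 19.7 kcal/mol in a conductor-like polarizable continuum model of acetonitrile stands beside one of 19.4 kcal/mol in the SMD (solvation model based on density) continuum model of acetonitrile, a shift of -0.3 kcal/mol with the change of model. Looking at all 249 counted steps of this class, the shifts centre on a median of -0.8 kcal/mol, with eight of ten inside -1.0 kcal/mol to -0.5 kcal/mol; this step, itself counted, lies above that span. Should a further step of the class come up, take 0.8 kcal/mol off its barrier in the conductor-like model of acetonitrile to estimate the one in the SMD model of acetonitrile, the margin being 0.3 kcal/mol (so far does the span reach from its median); the margin tells how well the one model's barrier can stand in for the other's, nothing on either model's accuracy. For the step at hand, 19.7 kcal/mol less 0.8 kcal/mol gives 18.9 kcal/mol; in the SMD model of acetonitrile the calculation finds 19.4 kcal/mol; the two lie 0.5 kcal/mol apart, outside the margin; had nothing been taken off, only 0.3 kcal/mol would lie between the two: this step is served better without the rule. On the same geometries the more reliable ωB97M-V/def2-TZVP puts this step's gas-phase barrier 8.7 kcal/mol higher than B3LYP-D3(BJ)/def2-SVP does.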